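Notes for later. Groups at the reacting atoms, as drawn: `CC(=O)OC[C:6]([N-:9][N+:2]#[C:7]C)=[O:4]>>CC(=O)OC[c:6]1[n:9][n:2][c:7](C)[o:4]1`. The step drawn here, read from left to right, is a ring closure of an N-acyl nitrile imine to a 1,3,4-oxadiazole.

C7 carries a methyl group and is triple-bonded to N2. N2 holds the formal positive charge and N9, next to it, the formal negative charge, so the reactant is neutral overall with both charges inside the chain. C6 is a carbonyl carbon: double-bonded to O4, single-bonded to N9, and its third substituent is a methylene. That methylene carries the oxygen of an acetate ester. None of the ester's atoms has a label, and the ester comes through unchanged as drawn, as does the methyl group on C7.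

What has to change? O4 and C7 are unbonded in the reactant and bonded in the product. So C7-O4 forms. It is the one new bond, and nothing breaks. The remaining changes are changes of bond order. C6-O4 drops to a single bond, and O4 becomes the link between C6 and C7. N9-C6 rises to a double bond. C7-N2 drops from a triple to a double bond. The two nitrogens stay bonded to each other.

What is new in the product is a five-membered ring holding one oxygen and two nitrogens, with no formal charges left. In it, C6 bears the methylene with the ester, C7 bears the methyl group, and O4 sits between these two carbons.

B3LYP-D3(BJ)/def2-SVP, gas phase, for energies, geometries and harmonic frequencies alike; in this class one molecule passes through the saddle point, and both barriers count from the reactant at its lowest located minimum. Zero-point energy is what a molecule's vibrations keep at absolute zero; a barrier takes in its change from starting point to saddle point. In electronic energy 7.6 kcal/mol, with zero-point energy 7.2 kcal/mol: this reaction's correction comes to -0.4 kcal/mol. Over 97 counted reactions of the class: a median of -0.4 kcal/mol, -0.5 kcal/mol to -0.3 kcal/mol for four in five. A margin of 0.1 kcal/mol around the electronic barrier less 0.4 kcal/mol took in at least four in five of these reactions: keep it for a further reaction. Here: 7.6 kcal/mol less 0.4 kcal/mol leaves 7.2 kcal/mol, against 7.2 kcal/mol computed: 0.0 kcal/mol apart, inside the margin.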